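The reactant end of the path holds two molecules, a boron compound and an aldehyde, and the step as drawn, with labels on the reacting atoms, is `CC[C:9]#[C:6][CH2:5][B:1]1OCCO1.FC[CH:4]=[O:7]>>CC[C:9](=[C:6]=[CH2:5])[C@H:4](CF)[O:7][B:1]1OCCO1`.

As drawn, from left to right, this step is a propargylboration of an aldehyde, in which the far end of the triple bond takes the carbonyl carbon over a ring of six.

In the boron compound, B1 is a member of a ring of five atoms, with two oxygens and two carbons beside it, and B1 is also bonded to the methylene carbon C5. C5 is bonded to C6, and C6 is triply bonded to C9, which bears the ethyl group. In the aldehyde, C4 is doubly bonded to O7 and carries the fluoromethyl group and a hydrogen.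

Reading across the arrow, the new bond C9-C4 joins two carbons, the new bond B1-O7 joins boron to the carbonyl oxygen, and C5-B1 breaks. Beside these, C6-C5 rises to a double bond, C9-C6 goes from triple to double as drawn, and O7-C4 drops to a single bond. On the right, C5, C6 and C9 form a chain joined by two double bonds, and C4 carries O7, C9, the fluoromethyl group and its hydrogen. The ring around B1 appears on both sides of the arrow with its two oxygens. Counted round, B1, O7, C4, C9, C6 and C5 close the ring of six.

Unless the sentence names something else, read every energy as electronic energy at B3LYP-D3(BJ)/def2-SVP in the gas phase and every barrier as measured from the complex of the two partners. Bond orders are Wiberg bond orders in the IAO basis and charges are IAO charges. The pairs to look at along the path are C9 and C4, B1 and O7, C5 and B1. Once 1% of the stretch of the path in which the bonds change lies behind, the electronic energy at B3LYP-D3(BJ)/def2-SVP in the gas phase has come to 2.9 kcal/mol above the complex of the two partners; C9-C4 measures 2.94 Å (bond order 0.03), B1-O7 measures 2.18 Å (0.17), C5-B1 measures 1.59 Å (0.92).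

Where does the transition state lie? The transition state comes at 56% of the stretch of the path in which the bonds change. How far have the bond changes come there? Judged by how far the bond changes have come at the transition state, 40% on average (under 40% early, over 60% late), the transition state is central; the per cent of the stretch says where it lies on the way, which is another measure.

How high is that saddle point? The calculation gives a barrier of 9.7 kcal/mol above the complex of the two partners, in electronic energy at B3LYP-D3(BJ)/def2-SVP in the gas phase. Beside it stands a barrier of 12.6 kcal/mol above the complex of the two partners, in electronic energy at ωB97M-V/def2-TZVP//B3LYP-D3(BJ)/def2-SVP in the gas phase.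

Which bond has come further at the transition state, B1-O7 or C9-C4, and how does B1-O7 stand against C5-B1? B1-O7 is further along than C9-C4 at the transition state, and B1-O7 is further along than C5-B1 at the transition state.

Do the bonds change together or one after the other? Along the path C9-C4 lags behind B1-O7, and along the path B1-O7 changes before C5-B1. In the calculation, the path runs in one stage. Bond by bond, B1-O7 reaches half of its change at 41% of the stretch of the path in which the bonds change, C9-C4 reaches half of its change at 65% of that stretch, and C5-B1 reaches half of its change at 69% of that stretch.

Then C9-C4, B1-O7 and C5-B1 come up once more. Once 74% of the stretch of the path in which the bonds change lies behind, the electronic energy at B3LYP-D3(BJ)/def2-SVP in the gas phase has come to 2.0 kcal/mol above the complex of the two partners; C9-C4 measures 1.82 Å (bond order 0.70), B1-O7 measures 1.44 Å (0.90), C5-B1 measures 1.94 Å (0.38). The path goes on beyond the point at 74% of that stretch: the energy there is still 37.3 kcal/mol above the minimum at the product end of the path. The step has a -35.3 kcal/mol reaction energy between the minima at the two ends of the path, in electronic energy at B3LYP-D3(BJ)/def2-SVP in the gas phase.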